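Two bonds have to break in `Cl[C:5]1=[CH:9][C@H:4](c2ccccc2)[N:1]=[N:7][CH2:2]1>>Cl[C:5](/[CH:9]=[CH:4]\c1ccccc1)=[CH2:2].[N:1]#[N:7]`: C4-N1 and C2-N7. The step drawn here, read from left to right, is a retro-Diels-Alder loss of dinitrogen from a 3,6-dihydropyridazine to a diene. The reactant is a six-membered ring of four carbons and two nitrogens, read round as C5, C9, C4, N1, N7, C2. C5 carries the chlorine atom and is joined by the ring's carbon-carbon double bond to C9, which carries one hydrogen. C4 is the stereocentre of the ring: it bears one hydrogen and a phenyl group and is bonded to N1. C2 is a methylene carbon between N7 and C5. N1 and N7 are joined by a double bond. Breaking C4-N1 and C2-N7 releases these two nitrogens as dinitrogen, in which N7-N1 rises to a triple bond. In the carbon chain, C9-C5 drops to a single bond, while C4-C9 and C5-C2 each rise to a double bond. The product is an open chain of four carbons with a terminal methylene at C2, chlorine on C5 and phenyl on C4; the phenyl group and C5 stand cis across C4-C9. Barriers are told in electronic energy, at B3LYP-D3(BJ)/def2-SVP; the geometries are those optimised in the gas phase, and a solvent model enters by single-point energies on them; every barrier is taken from the reactant at its lowest located minimum. From a conductor-like polarizable continuum model of acetonitrile to the SMD (solvation model based on density) continuum model of acetonitrile this step's barrier goes from 11.5 kcal/mol to 12.2 kcal/mol, and the shift is +0.7 kcal/mol. With 345 steps of this class counted, the shifts centre on a median of +0.7 kcal/mol, with eight of ten inside +0.5 kcal/mol to +0.9 kcal/mol; this step belongs to those counted and lies within that span. With a further step of the class in view, add 0.7 kcal/mol to its barrier in the conductor-like model of acetonitrile to estimate the one in the SMD model of acetonitrile; that estimate has a margin of 0.2 kcal/mol, the span's greatest distance from the median; the margin speaks of the shift alone and leaves open whether either model is right. Put to this step, the rule gives 11.5 kcal/mol plus 0.7 kcal/mol, or 12.2 kcal/mol: to the tenth the barrier computed in the SMD model of acetonitrile; without the 0.7 kcal/mol of the rule the gap is 0.7 kcal/mol.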